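`CO[B:7](OC)[CH2:6][C:8]#[C:1]c1ccoc1.[CH2:9]=[O:2]`

Two methoxy groups and a methylene carbon, C6, sit on boron B7. C6 is bonded on its other side to C8, and C8 is joined to C1 by a triple bond. C1 carries a furan ring, attached through a ring carbon that has no bond to the ring oxygen. The other partner is formaldehyde, where C9 bears two hydrogens and a double bond to O2. The reaction as drawn is `CO[B:7](OC)[CH2:6][C:8]#[C:1]c1ccoc1.[CH2:9]=[O:2]>>CO[B:7](OC)[O:2][CH2:9][C:1](c1ccoc1)=[C:8]=[CH2:6]`.

The step drawn here, read from left to right, is a propargylboration of an aldehyde, in which the far end of the triple bond takes the carbonyl carbon over a ring of six.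

What are the molecules on the two sides? On the left stand the boron compound `COB(CC#Cc1ccoc1)OC` and formaldehyde, `C=O`. On the right stands one molecule, `C=C=C(COB(OC)OC)c1ccoc1`, an allene that also holds a borate ester.

Which bonds are new and which are gone? C1-C9 and B7-O2 are new on the product side, and C6-B7 is gone. O2-C9 drops to a single bond, and C8-C6 rises to a double bond. C1-C8, a triple bond on the left, is a double bond on the right.

What sits at these atoms in the product? C1 is bonded to the furan ring, to C9 and to C8. C8 stands between C1 and C6, with a double bond to each and no other partner. C6 is a terminal methylene carbon bearing two hydrogens. C9 is a methylene carbon between C1 and O2. B7 is bonded to three oxygen atoms: O2 and those of the two methoxy groups.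

A reaction energy is the difference between the separate, relaxed molecules of the two sides; electronic energies in the gas phase are used throughout; both levels are run on one set of geometries, from B3LYP-D3(BJ)/def2-SVP.

This step's reaction energy is -51.4 kcal/mol at B3LYP-D3(BJ)/def2-SVP and -46.4 kcal/mol at B3LYP-D3(BJ)/def2-TZVP: a shift of +5.0 kcal/mol.

Among the 34 steps counted for this class, shifts run from +4.8 kcal/mol to +6.3 kcal/mol in eight cases of ten, with a median of +5.3 kcal/mol; this step, one of those counted, lies inside that span.

On a further step of the class, its reaction energy at B3LYP-D3(BJ)/def2-SVP plus 5.3 kcal/mol stands for the one at B3LYP-D3(BJ)/def2-TZVP, with a margin of 1.0 kcal/mol, as far as that span reaches from the median; it is the shift's spread that the margin measures: how near either level comes to the true value is another matter.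

Worked on this step, -51.4 kcal/mol plus 5.3 kcal/mol makes -46.1 kcal/mol, where B3LYP-D3(BJ)/def2-TZVP gives -46.4 kcal/mol, a gap of 0.3 kcal/mol, inside the margin.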